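At the reactant end of the path stand two separate molecules, the sulfine `C/[CH:5]=[S+:7]/[O-:2]` and the ketone `[CH2:1]=[CH:6]C(=O)C1CC1`. In the sulfine, carbon C5 carries a methyl group and a hydrogen and is doubly bonded to sulfur S7, which in turn holds oxygen O2; as drawn, S7 bears the formal positive charge and O2 the formal negative one. In the ketone, the terminal methylene carbon C1 is doubly bonded to C6, and C6 carries the carbonyl group, whose carbon also holds a cyclopropyl group. With the reacting atoms labelled, the step reads `C/[CH:5]=[S+:7]/[O-:2].O=C(C1CC1)[CH:6]=[CH2:1]>>C[C@H:5]1[S:7][O:2][C@H:6](C(=O)C2CC2)[CH2:1]1`. As drawn, from left to right, this step is a 1,3-dipolar cycloaddition of a sulfine (a thiocarbonyl oxide) to an alkene.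

Reading the two sides against each other shows what has to change. Two bonds form, C5-C1 and O2-C6. C5-S7 drops to a single bond. C1-C6 drops to a single bond as well. The drawn product `C[C@@H:5]1[CH2:1][C@@H:6](C(=O)C2CC2)[O:2][S:7]1` holds a ring of five atoms, running through C5, S7, O2, C6 and C1, with the methyl group on C5 and the cyclopropyl carbonyl group on C6.

The drawings leave several matters open. Where on the path does the transition state lie? How high is it? Do C5-C1 and O2-C6 change together or one after the other? These are questions for the calculation, and the path can be followed from the reactant end.

Throughout, the level is B3LYP-D3(BJ)/def2-SVP in the gas phase and the energies are given in electronic energy, unless something else is named; a barrier is counted from the complex of the two partners. Likewise, bond orders are Wiberg bond orders in the IAO basis.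

The two contacts to watch are C5-C1, between the sulfine carbon and the methylene carbon of the ketone, and O2-C6, between the sulfine oxygen and the carbon that carries the carbonyl group. 24% into the stretch of the path in which the bonds change, the electronic energy at B3LYP-D3(BJ)/def2-SVP in the gas phase stands at 10.4 kcal/mol above the complex of the two partners; C5-C1 is 2.31 Å long (bond order 0.22), O2-C6 is 2.47 Å long (0.12).

The next place to look is the saddle point itself. Where does it stand within the bond changes? The transition state lies at 40% of the stretch of the path in which the bonds change. How does that position read against the progress of the bonds? Judged by how far the bond changes have come, the transition state is early. In the calculated transition state the reacting atoms form a ring of five atoms, in the exo arrangement, with the ketone's carbonyl group s-cis to the C1-C6 double bond. As for its height, the calculation assigns this saddle point a barrier in electronic energy above the complex of the two partners at B3LYP-D3(BJ)/def2-SVP in the gas phase that comes to 13.0 kcal/mol. The same saddle point carries a barrier in electronic energy above the complex of the two partners at ωB97M-V/def2-TZVP//B3LYP-D3(BJ)/def2-SVP in the gas phase that comes to 21.2 kcal/mol.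

Which of the two new bonds has come further at this saddle point? C5-C1 is further along than O2-C6 at the transition state. And across the whole stretch, do the two change together or one after the other? Along the path O2-C6 lags behind C5-C1. Each bond has its own midpoint on the path. C5-C1 is half changed at 42% of the stretch of the path in which the bonds change, and O2-C6 is half changed at 62% of that stretch. Does the path pause at an intermediate on the way? The path runs in one stage.

Further along the stretch, the same two lengths and bond orders are the ones to read. 96% into the stretch of the path in which the bonds change, the electronic energy at B3LYP-D3(BJ)/def2-SVP in the gas phase stands at 21.4 kcal/mol below the complex of the two partners; C5-C1 is 1.55 Å long (bond order 0.98), O2-C6 is 1.65 Å long (0.84). At 96% of that stretch the path is not yet at its end: the energy there lies 12.4 kcal/mol above the minimum at the product end of the path. The calculation gives a -33.8 kcal/mol reaction energy in electronic energy between the minima at the two ends of the path at B3LYP-D3(BJ)/def2-SVP in the gas phase. Oxidised sulfur needs a larger basis than def2-SVP. With the geometries unchanged, a better level, ωB97M-V/def2-TZVP, gives this step a reaction energy of -27.7 kcal/mol.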